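The forecaster saw two drawn structures, the list of bonds that change, and the method and medium of the calculation. It saw no energy, no distance and no bond order. The starting molecule is `C=[CH:4][O:8]/[N:5]=[N:6]/N`, a vinyl group bound through oxygen to a chain of three nitrogen atoms. The end point is `C=[CH:4][N:6](N)[N:5]=[O:8]`, where the same vinyl carbon sits on nitrogen and the oxygen is left at the end of a nitroso group.

What has to happen can be read off the drawings. C4-O8 breaks and C4-N6 forms, so the vinyl carbon moves from one end of the chain O8, N5, N6 to the other. In the drawings O8-N5 rises to a double bond and N5-N6 drops to a single bond. The reacting atoms C4, O8, N5 and N6 close a ring of four atoms at the transition state.

How high should such a shift be? The forecaster reasoned that a purely pericyclic shift across three atoms would be disfavoured. It thought that the lone pairs on N6 and O8 could take part in the ring, and that this should make the shift cheaper. It also argued that the migrating carbon would have to bridge two centres at once in a tight ring, so the barrier was expected to stay above that of typical sigmatropic shifts through wider rings. The forecaster thought that the amino group on N6 would help the new bond along.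

How should the saddle point look? The forecaster pictured the breaking bond as stretched and expected the forming bond to be the longer of the two. It judged that both partial bonds would be of comparable extension in the ring, and it concluded that the transition state should be called central.

The geometry comes before any energy. At the start, the optimised structure has a C4-O8 distance of 1.37 Å at the reactant end of the path. The saddle point shows a C4-O8 distance of 1.83 Å at the transition state. On this distance, the forecast of 1.82 Å for C4-O8 was 0.01 Å too short, which counts as a hit.

The other partial bond is C4-N6. Here the saddle point has a C4-N6 distance of 1.84 Å, and the path ends with a C4-N6 distance of 1.41 Å at the product end of the path. The blind forecast of 2.00 Å for C4-N6 at the transition state was 0.16 Å too long.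

What moves along the reaction coordinate? The saddle point carries a single imaginary frequency of 654i cm-1. Within that mode, C4-O8 makes up 61% of the stretching of the two forming and breaking bonds in the imaginary mode, and C4-N6 makes up 39% of the stretching of the two forming and breaking bonds in the imaginary mode.

How far have the bonds come? A convention is needed for this question: bond orders are Wiberg bond orders in the IAO basis and charges are IAO charges, at B3LYP-D3(BJ)/def2-SVP. The ring holds C4-N6 with a bond order of 0.51 at the transition state and C4-O8 with a bond order of 0.49. The two bonds that only change their order appear as O8-N5 with a bond order of 1.29 and N5-N6 with a bond order of 1.60. Counted as progress, C4-N6 stands at 47% of its change in bond order, while C4-O8 stands at 52% of its change in bond order. In the calculation, on average the two forming and breaking bonds stand at 49% of their change in bond order. As for the course of the path, along the path the bonds change in one stage. Where the saddle point lies between the two ends is then settled: the blind forecast that the transition state would be central holds: the saddle point is central.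

Do the charges shift on the way up? The oxygen goes from O8 with a charge of -0.21 e at the reactant end of the path to O8 with a charge of -0.30 e at the transition state. The nitrogen that receives the carbon goes from N6 with a charge of -0.06 e at the reactant end of the path to N6 with a charge of 0.02 e at the transition state. The migrating carbon itself goes from C4 with a charge of 0.05 e at the reactant end of the path to C4 with a charge of 0.03 e at the transition state.

The energies remain, and they need their convention too: barriers are counted from the minimum at the reactant end of the path; unless something else is named they are given in electronic energy, in the gas phase, at ωB97M-V/def2-TZVP//B3LYP-D3(BJ)/def2-SVP. Between the two minima the calculation finds a reaction energy in electronic energy between the minima at the two ends of the path at ωB97M-V/def2-TZVP//B3LYP-D3(BJ)/def2-SVP in the gas phase that comes to 0.9 kcal/mol.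

How high is the climb? On the geometry's own method the result is a 49.5 kcal/mol barrier in electronic energy above the minimum at the reactant end of the path at B3LYP-D3(BJ)/def2-SVP in the gas phase. A second functional yields a 53.8 kcal/mol barrier in electronic energy above the minimum at the reactant end of the path at M06-2X/def2-TZVP//B3LYP-D3(BJ)/def2-SVP in the gas phase. The reference value is a 50.6 kcal/mol barrier in electronic energy above the minimum at the reactant end of the path at ωB97M-V/def2-TZVP//B3LYP-D3(BJ)/def2-SVP in the gas phase. Against that value, the blind forecast of 38.0 kcal/mol for the barrier in electronic energy above the minimum at the reactant end of the path at ωB97M-V/def2-TZVP//B3LYP-D3(BJ)/def2-SVP in the gas phase was 12.6 kcal/mol too low.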